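`C[C:4](C)=[S+:6][O-:5].CC(=O)c1ccc([C:1]#[CH:9])cc1`

The bonds to be made, C4-C9 and O5-C1, join the labelled atoms of `C[C:4](C)=[S+:6][O-:5].CC(=O)c1ccc([C:1]#[CH:9])cc1>>CC(=O)c1ccc([C:1]2=[CH:9][C:4](C)(C)[S:6][O:5]2)cc1`. As drawn, from left to right, this step is a 1,3-dipolar cycloaddition of a sulfine (a thiocarbonyl oxide) to an alkyne.

On the left stands the sulfine `C[C:4](C)=[S+:6][O-:5]`, a chain of the three atoms C4, S6 and O5. C4 carries two methyl groups and is drawn with a double bond to S6; S6 bears the formal positive charge and O5 the formal negative charge. Beside it stands the alkyne `[CH:9]#[C:1]c1ccc(C(C)=O)cc1`, whose triple bond C1-C9 lies at the end of the molecule, with a hydrogen on C9. C1 carries a benzene ring, and an acetyl group stands para to C1 on that ring. On the right stands a single neutral molecule, `CC(=O)c1ccc(C2=CC(C)(C)SO2)cc1`.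

The alkyne has two different ends, and the drawing pairs them with the sulfine in one way: the new bond C4-C9 joins the sulfine's carbon to the alkyne carbon with the hydrogen, and the new bond O5-C1 joins the sulfine's oxygen to the alkyne carbon with the benzene ring. No connection between two atoms is lost in the drawing. C4-S6 drops to a single bond, and C9-C1 drops to a double bond. The formal charges are gone from S6 and O5, and C4 is a quaternary carbon on the product side. The new ring is five-membered and holds one carbon-carbon double bond, one sulfur atom and one oxygen atom.

The level is B3LYP-D3(BJ)/def2-SVP in the gas phase, for geometries and harmonic frequencies too; both reaction energies are taken between the separate, relaxed molecules of the two sides, the reactant side's energy being taken off the product side's; in this class two molecules become one; free energies are for ideal gases at 298.15 K, each species at 1 atm. This step's reaction energy is -60.1 kcal/mol in electronic energy and -43.3 kcal/mol in free energy: a correction of +16.8 kcal/mol. +13.6 kcal/mol is the entropy term by itself: two freely moving molecules have become one, which trades translation and rotation for vibration; beside the entropy term stands +3.2 kcal/mol of zero-point energy and thermal enthalpy. For the 22,021 computed steps of whatever class in which two molecules become one, the largest with 28 non-hydrogen atoms, the correction has a median of +18.1 kcal/mol, and four in five lie between +16.1 kcal/mol and +19.7 kcal/mol; for a step whose class is not counted, that gives: electronic reaction energy plus 18.1 kcal/mol, margin 2.0 kcal/mol. That count is mostly of cycloadditions, though, and a whole class of any kind can lie outside its margin, often at about 15 kcal/mol. +17.8 kcal/mol is the median correction of 679 counted steps of this one class; four in five of them lie from +16.3 kcal/mol to +19.2 kcal/mol; the step told here stands inside that range. With the class known, add 17.8 kcal/mol to a further step's electronic reaction energy to get the one in free energy, with a margin of 1.5 kcal/mol, as far as that range reaches from the median; neither margin says how accurate a reaction energy is at this level: each measures the spread of the correction. The coarser rule, worked on this step, gives -42.0 kcal/mol where the calculation has -43.3 kcal/mol: 1.3 kcal/mol apart, inside the coarser rule's margin of 2.0 kcal/mol. Worked with the class's median, -60.1 kcal/mol plus 17.8 kcal/mol comes to -42.3 kcal/mol, 1.0 kcal/mol from the computed -43.3 kcal/mol, inside the class's margin of 1.5 kcal/mol; here the class's rule comes nearer. Oxidised sulfur needs a larger basis than def2-SVP. On the same geometries the more reliable ωB97M-V/def2-TZVP gives this step an electronic reaction energy of -48.9 kcal/mol.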